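`[CH2:7]1[CH2:8][N:4]([CH2:3][CH2:6][N:2]1C(=O)Cn1cnc2c1nccc2)[c:5]1[s:1]cnc1-c1[nH]c2c(cccc2)n1`

Start with the neighbours. An amide carbonyl sits on N2, and its carbon carries a methylene that leads to a ring nitrogen of a fused imidazole and pyridine pair. On N4 sits C5 of a thiazole with S1 in its ring, and the ring carbon beside C5 carries a benzimidazole.

Here is the molecule: `[CH2:7]1[CH2:8][N:4]([CH2:3][CH2:6][N:2]1C(=O)Cn1cnc2c1nccc2)[c:5]1[s:1]cnc1-c1[nH]c2c(cccc2)n1`.

The atoms that move are the carbons C6, C3, C8 and C7 with the nitrogens N4 and N2, and the amide and the thiazole ride on opposite corners of that ring.

The motion is a piperazine ring moving out of its chair. The drawing gives the bonds and leaves the shape open. Behind both geometries and energies stands the neural network potential OrbMol v2.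

Where does the ring come to rest after this step? Does N2, held in its amide, keep its three bonds in one plane on the way up? Does the thiazole stay put on N4, or does it swing about the N4-C5 bond? What does the ring pay to get over, and how far above its start does it settle?

From the chair the ring moves to a twist-boat. The potential imitates ωB97M-V in def2-TZVPD. The angle sum at N2 reads 358° at the top of the barrier, against about 360° in the chair and about 360° in the twist-boat. A turn about N4-C5 comes with the motion. The departure from flat about N4-C5 is about 30° at the top of the barrier.

Gas-phase electronic energy is meant, measured from the starting minimum. The ring crosses an 8.4 kcal/mol barrier. The barrier rests on one starting conformer. The step ends 2.0 kcal/mol above its start. The twist-boat faces a return barrier of 6.4 kcal/mol. The step ends before the opposite chair, which was left out.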